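`O=[N+]([O-])c1ccc([C@@H:5]2[CH:2]=[CH:9][O:6]2)cc1`

The bonds to account for are O6-C5, O6-C9, C2-C5 and C9-C2, all between the atoms labelled in `O=[N+]([O-])c1ccc([C@@H:5]2[CH:2]=[CH:9][O:6]2)cc1>>O=[N+]([O-])c1ccc(/[CH:5]=[CH:2]/[CH:9]=[O:6])cc1`. As drawn, from left to right, this step is a four-electron ring opening of a 2H-oxete. The reactant holds a four-membered ring made of C5, C2, C9 and O6. Within that ring, C2 and C9 are joined by a double bond, and O6 is joined by single bonds to C9 and to C5. C5 is the saturated ring carbon: it is a stereocentre and carries one hydrogen and a para-nitrophenyl group. C2 and C9 each carry one hydrogen, and O6 carries no substituent. The product is an open-chain aldehyde. O6 stands at the end of the chain as the carbonyl oxygen on C9, C9 is joined to C2, C2 is joined to C5, and C5 bears the same aryl ring. Reading the two sides against each other, O6-C5 breaks, and the ring is lost with it. O6-C9 rises to a double bond, which gives the carbonyl group. C2-C5 rises to a double bond, and C9-C2 drops to a single bond. The sequence of atoms C5, C2, C9, O6 stays the same: the chain is the ring with one link cut. One bond breaks, and the three others on the list change their order between atoms that are bonded on both sides. Each of C5, C2 and C9 keeps its hydrogen. Across the C2-C5 double bond of the product, the aryl ring and C9 stand trans as drawn, and C5 is a stereocentre in the reactant alone. The aryl ring sits directly on C5, one end of the breaking bond. Its nitro group stands para to that attachment, with a formal positive charge on nitrogen and a formal negative charge on one oxygen, outside the labelled atoms. C9, the ring neighbour of O6 at the other end of the chain, bears hydrogen as its sole substituent.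

A bond's progress is the share made of its change in Wiberg bond order from end to end of the path; the energies, electronic, in the gas phase, at B3LYP-D3(BJ)/def2-SVP, count from the minimum at the reactant end of the path. The step has a barrier of 18.6 kcal/mol and a reaction energy of -32.1 kcal/mol. The saddle point has O6-C5 at 1.97 Å (bond order 0.51). The 209 steps of its class, computed alike, have a median of 48% for how far the breaking bond has come at the saddle point, and eight of ten lie between 45% and 57%; here it is 48%: this step lies inside that span. These steps split at their median reaction energy, -27.6 kcal/mol: the more downhill half has its saddle points at a median of 48%, the other half at 50%: 2 points apart, the more downhill half the less far along, but step by step the tie is weak (a correlation of +0.23 between reaction energy and progress; under +0.50): in this class the two halves do not part clearly; this step is of the more downhill half. Its class beside two others computed alike, in the order of their median reaction energies; each gives that median and the median of how far the bonds have come at the saddle points: a 1,3-dipolar cycloaddition of a nitrone to an alkyne, 223 steps: -43.3 kcal/mol, 31%; this step's class, 209 steps: -27.6 kcal/mol, 48%; a [1,7]-sigmatropic hydrogen shift, 67 steps: -3.7 kcal/mol, 49%. On a next step of this step's class allow for 9 points to either side of the class's median: eight of ten or more of its steps lie within that.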